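In the reactant `CC(=O)N(C)c1ccc[n:1][c:7]1[N:4]=[N+:3]=[N-:6]`, an azide group sits on the pyridine carbon C7, bound through N4, and the ring nitrogen N1 stands directly beside C7. On the other side of C7, the neighbouring ring carbon carries an amide nitrogen, and that nitrogen bears one methyl group and one acetyl group. The amide group therefore sits next to the carbon that holds the azide, while it is bonded to none of the labelled atoms. N1 carries no substituent, and the three remaining ring carbons carry hydrogen only. Within the azide group, the chain runs from N4 through N3 to the end atom N6; as drawn, N3 bears a formal positive charge and N6 a formal negative charge. The product is `CC(=O)N(C)c1ccc[n:1]2[c:7]1[n:4][n:3][n:6]2`, an isomer of the reactant: no atom enters or leaves. As drawn, from left to right, this step is an azide-tetrazole ring closure.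

Read along the bonds of the reactant, N1, C7, N4, N3 and N6 make an open chain of five atoms, so joining its two ends closes a five-membered ring. This ring holds four nitrogen atoms and one carbon atom. The new bond is N1-N6, and it is the one bond that forms; no bond breaks. N6, bonded to N3 alone in the reactant, has two ring neighbours in the product. N1 goes from two bonds to three and becomes a ring-fusion atom. The six-membered ring of the pyridine stays in place and shares the atoms N1 and C7 with the new ring. C7-N4, a single bond in the reactant as drawn, gains double-bond character in the product. The end link of the azide, N3-N6, becomes a side of the new ring. The formal charges drawn on N3 and N6 are absent from the product. The amide group stays on its ring carbon, next to C7, with its methyl and acetyl groups unchanged, and it now stands beside the fused five-membered ring.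

A bond's progress is the share made of its change in Wiberg bond order from end to end of the path; the energies, electronic, in the gas phase, at B3LYP-D3(BJ)/def2-SVP, count from the minimum at the reactant end of the path. The step has a barrier of 19.0 kcal/mol and a reaction energy of -1.1 kcal/mol. At the saddle point N1-N6 measures 2.01 Å (bond order 0.42). The 382 steps of its class, computed alike, have a median of 36% for how far the forming bond has come at the saddle point, and eight of ten lie between 23% and 39%; here it is 35%: this step lies inside that span. Cut in two at their median reaction energy, +0.9 kcal/mol, these steps part so: the half with the lower reaction energies has its saddle points at a median of 25%, the other half at 38%: in this class the bonds have come less far at the saddle points of the steps with the lower reaction energies; this step is of the half with the lower reaction energies. Beside two other classes computed alike, from the most downhill on, each with its median reaction energy and the median of how far the bonds have come at its saddle points: 158 steps of the kind a 1,3-dipolar cycloaddition of an azimine to an alkyne: -51.5 kcal/mol, 30%; 90 steps of the kind a Wolff rearrangement: -23.2 kcal/mol, 40%; this step's own class, 382 steps: +0.9 kcal/mol, 36%. Eight of ten or more of the steps of this step's class keep within 13 points of its median; allow for as much on a next step of the class; less far the lower that next step's reaction energy. At the more reliable ωB97M-V/def2-TZVP the median reaction energy for this step's class would be about -5 kcal/mol in place of +0.9 kcal/mol, so over half of the steps counted for it are downhill, not uphill. At ωB97M-V/def2-TZVP the median reaction energy for the Wolff rearrangement would be about -33 kcal/mol in place of -23.2 kcal/mol.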